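`[N-:5]=[N+:2]=[O:9].C1CC1[CH:8]=[CH2:7]>>C1CC1[C@@H:8]1[O:9][N:2]=[N:5][CH2:7]1`

`[N-:5]=[N+:2]=[O:9].COB(OC)[CH:8]=[CH2:7]>>COB(OC)[C@@H:8]1[O:9][N:2]=[N:5][CH2:7]1`

One class holds both reactions shown: taken from left to right as drawn, either one is a 1,3-dipolar cycloaddition of nitrous oxide to an alkene.

What stays the same in both reactions: the left-hand side holds nitrous oxide, the chain N5-N2-O9, and an alkene whose double bond joins C8 to the terminal methylene carbon C7. In the cyclopropyl member and in the dimethoxyboryl member alike, the right-hand side is one molecule, with a ring of five atoms running C8, O9, N2, N5, C7 and back to C8. Two bonds are new there, the same two in both members: O9-C8 and N5-C7. What is gone is one bond each from two double bonds: O9-N2 drops to a single bond, and C8-C7 drops to a single bond. The formal charges on N5 and N2, negative and positive on the left-hand side, are absent from the right-hand side. The one group that is changed stands on C8: a cyclopropyl ring, attached through one of its carbons, in the cyclopropyl member; a boron bearing two methoxy groups, attached through that boron, in the dimethoxyboryl member. On the left-hand side the group sits directly on the alkene carbon C8; on the right-hand side it sits directly on the ring carbon C8, the atom that carries the new bond to O9.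

Right-hand side less left-hand side, taken between the separate, relaxed molecules of the two sides: that is either member's reaction energy; which member has the lower, that is the more negative, reaction energy is said only for differences above 1.0 kcal/mol; the structures of reactants and products were optimised once, at B3LYP-D3(BJ)/def2-SVP, and their harmonic frequencies come from that level too; what is compared throughout is the reaction energy at B3LYP-D3(BJ)/def2-SVP in the gas phase; in the free energies the temperature is 298.15 K and each molecule is an ideal gas at 1 atm; a product that is one molecule has less free motion than the two reactants had, and only the free energy counts that loss of entropy.

In electronic energy the reaction energy of the cyclopropyl member is -8.5 kcal/mol and that of the dimethoxyboryl member -6.6 kcal/mol, so that the cyclopropyl member lies 1.9 kcal/mol lower.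

In free energy the cyclopropyl member shows a reaction energy of 6.0 kcal/mol, the dimethoxyboryl member one of 7.4 kcal/mol; the difference comes to 1.4 kcal/mol, and the lower value belongs to the cyclopropyl member.

The dimethoxyboryl member's reaction energy less the cyclopropyl member's equals the energy of an exchange on paper, in which the dimethoxyboryl member's reaction runs forwards and the cyclopropyl member's backwards.

The shifts from electronic energy to free energy are +14.5 kcal/mol (the cyclopropyl member) and +14.0 kcal/mol (the dimethoxyboryl member); that takes the difference from +1.9 kcal/mol to +1.4 kcal/mol: a change of 0.5 kcal/mol.

The count for this class covers 104 pairs built from 119 reactions: the median sizes are 14.4 kcal/mol for the shift of a reaction energy and 0.5 kcal/mol for the change of a difference; in eight pairs out of ten the change stays at 1.0 kcal/mol or less; for the 76 pairs that can be ranked in electronic energy, the ranking in free energy is the same in 69, reversed in none and too close to call in 7; this pair is part of that count.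

For a pair of the class that was not counted, carry the difference in electronic energy over unchanged; eight times out of ten the difference in free energy lies within 1.0 kcal/mol of that; the ranking is kept in 69 of 76 ranked pairs; the 0.5 kcal/mol of a difference compares with 14.4 kcal/mol for a reaction energy on its own: at least double; what is measured is the change of the kind of energy, not the error of the harmonic treatment.

The rule, applied to this pair, misses by 0.5 kcal/mol, within the 1.0 kcal/mol allowed; and the cyclopropyl member keeps the lower reaction energy from electronic energy to free energy.

How often such an estimate holds was counted on some computed cases of the class; for further cases it may hold less often.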